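Question: how far along its path does the saddle point of this step lie, how does that go with the reaction energy, and does this step go with its class?

At the reactant end of the path, before any bond has started to change, the molecule is the bicyclic `CSC1=C(C)[C@@H]2C=C[C@H]1OC2=O`, and the whole step, with labels on the reacting atoms, is `CS[C:10]1=[C:9](C)[C@H:4]2[C:5](=O)[O:1][C@@H:6]1[CH:8]=[CH:7]2>>O=[C:5]=[O:1].CS[c:10]1[cH:6][cH:8][cH:7][cH:4][c:9]1C`. As drawn, from left to right, this step is a retro-Diels-Alder loss of carbon dioxide from the bicyclic adduct of a 2-pyrone and an alkyne.

The reactant has two bridgehead carbons, C4 and C6, each bearing one hydrogen. Three bridges of two atoms join them. In one bridge, C4 is bonded to the carbonyl carbon C5, C5 to the ring oxygen O1, and O1 to C6. In the second, C7 stands on C4 and C8 on C6; these two carbons share a double bond and each bears one hydrogen. In the third, C9 stands on C4 and C10 on C6; these two carbons also share a double bond. C9 carries a methyl group, and C10 carries a methylthio group through its sulfur. Any two bridges make up a six-membered ring, so the drawing holds three such rings.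

Now the surroundings of the two bonds that break. C4-C5 has a hydrogen on C4, and the methyl-bearing C9 stands next to C4. C6-O1 has a hydrogen on C6, and the sulfur-bearing C10 stands next to C6. C5 carries the carbonyl oxygen.

As drawn, C4-C5 breaks and C6-O1 breaks, and no new link between atoms appears: every connection in the products already stands in the reactant. C5 leaves with O1 and the carbonyl oxygen as carbon dioxide, `O=[C:5]=[O:1]`, and O1-C5 rises to a double bond. The six carbons C4, C7, C8, C6, C10 and C9 stay behind as the benzene ring of `CS[c:10]1[cH:6][cH:8][cH:7][cH:4][c:9]1C`, with the methylthio group and the methyl group on the neighbouring ring atoms C10 and C9. In the reactant, C7-C8 and C9-C10 are drawn double, and C4-C7, C4-C9, C8-C6 and C6-C10 are drawn single; in the product, all six are drawn alike as ring bonds of the benzene. The two breaking bonds, C4-C5 and C6-O1, are the bonds to watch along the path.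

A bond's progress is the share made of its change in Wiberg bond order from end to end of the path; the energies, electronic, in the gas phase, at B3LYP-D3(BJ)/def2-SVP, count from the minimum at the reactant end of the path. 14.7 kcal/mol up to the saddle point, -53.1 kcal/mol from end to end of the path. At the saddle point C4-C5 measures 1.74 Å (bond order 0.66) and C6-O1 measures 1.94 Å (bond order 0.44). The 372 steps of its class, computed alike, have a median of 39% for how far the two breaking bonds have come at the saddle point, and eight of ten lie between 36% and 41%; here it is 39% on the mean: this step lies inside that span. These steps split at their median reaction energy, -53.4 kcal/mol: the more downhill half has its saddle points at a median of 39%, the other half at 39%: within a point of each other: in this class the two halves do not part; this step is of the less downhill half. Three classes computed alike, in the order of their median reaction energies, each with that median and with the median of how far the bonds have come at its saddle points: this step's own class, 372 steps: -53.4 kcal/mol, 39%; 54 steps of the kind a 1,4-shift of a hydrogen from the syn alkyl group of a carbonyl oxide to its end oxygen: -17.3 kcal/mol, 44%; 220 steps of the kind an ester pyrolysis (syn elimination of an acid from a carboxylic or carbonic ester): +8.8 kcal/mol, 53%. Over the steps of this step's class the bond in C4-C5's place is the further along at the saddle point in 0 of every 100, the one in C6-O1's place in 83; in 17 the two are level or no call can be made; in this step C6-O1 is the further along. Eight of ten or more of the steps of this step's class keep within 3 points of its median; allow for as much on a next step of the class.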